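The ring in which the bonds change has five atoms at the saddle point of `[CH:3]#[N+:5][NH-:1].FC(F)(F)c1ccc(C[C:6]#[CH:8])cc1>>FC(F)(F)c1ccc(C[c:6]2[nH:1][n:5][cH:3][cH:8]2)cc1`: C3, N5, N1, C6 and C8.

As drawn, from left to right, this step is a 1,3-dipolar cycloaddition of a nitrile imine to an alkyne.

Which atoms meet? In `[CH:3]#[N+:5][NH-:1]` C3 carries a hydrogen and is triply bonded to N5, which bears the positive formal charge; N1, with its own hydrogen, bears the negative one. In `FC(F)(F)c1ccc(C[C:6]#[CH:8])cc1` C6 and C8 are the two ends of the triple bond: C8 carries a hydrogen, and C6 carries the methylene group that leads to the benzene ring with its trifluoromethyl group. In the product `FC(F)(F)c1ccc(C[c:6]2[cH:8][cH:3][n:5][nH:1]2)cc1` C3-C8 and N1-C6 are the two new bonds, and N1 still has its hydrogen.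

Where do the structures of this path come from? The saddle point and the minima on both sides were optimised at B3LYP-D3(BJ)/def2-SVP, in gas phase. Each other level named below is a single point on these geometries. Two questions are open: what barrier and reaction energy does each level give, and how far does each barrier stand from the one at the geometry's own level?

How high is the barrier at the geometry's own level? Unless something else is named, an energy here is an electronic energy at B3LYP-D3(BJ)/def2-SVP in the gas phase and a barrier is counted from the complex of the two partners. The calculation arrives at a 10.6 kcal/mol barrier at B3LYP-D3(BJ)/def2-SVP in the gas phase, in electronic energy, above the complex of the two partners. The step as a whole carries a reaction energy of -104.6 kcal/mol at B3LYP-D3(BJ)/def2-SVP in the gas phase, in electronic energy, between the minima at the two ends of the path.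

What comes from B3LYP/def2-SVP, which has the same basis set? Its single point yields an 11.6 kcal/mol barrier at B3LYP/def2-SVP//B3LYP-D3(BJ)/def2-SVP in the gas phase, in electronic energy, above the complex of the two partners. For the step as a whole there is a reaction energy of -104.2 kcal/mol at B3LYP/def2-SVP//B3LYP-D3(BJ)/def2-SVP in the gas phase, in electronic energy, between the minima at the two ends of the path. And the shift in the barrier? In electronic energy in the gas phase, the change from B3LYP-D3(BJ)/def2-SVP to B3LYP/def2-SVP//B3LYP-D3(BJ)/def2-SVP moves the barrier, counted from the complex of the two partners, by 1.0 kcal/mol: the two values count as about the same.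

The last level has another functional and another basis set, so both names change at once. What does M06-2X/def2-TZVP yield for this saddle point? The computed value is a 13.4 kcal/mol barrier at M06-2X/def2-TZVP//B3LYP-D3(BJ)/def2-SVP in the gas phase, in electronic energy, above the complex of the two partners. Between the two ends of the step stands a reaction energy of -104.0 kcal/mol at M06-2X/def2-TZVP//B3LYP-D3(BJ)/def2-SVP in the gas phase, in electronic energy, between the minima at the two ends of the path. How far does this barrier stand from the first one? In electronic energy in the gas phase, the change from B3LYP-D3(BJ)/def2-SVP to M06-2X/def2-TZVP//B3LYP-D3(BJ)/def2-SVP raises the barrier, counted from the complex of the two partners, by 2.8 kcal/mol.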